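In the step `COC(=O)C[C:9]#[N+:5][S-:7].CS[CH:4]=[CH2:8]>>COC(=O)C[C:9]1=[N:5][S:7][CH2:8][C@@H:4]1SC`, two bonds have to be made, C9-C4 and S7-C8, and none is drawn as broken outright. C9-N5, triple in `COC(=O)C[C:9]#[N+:5][S-:7]`, stands double in `COC(=O)C[C:9]1=[N:5][S:7][CH2:8][C@@H:4]1SC`, and C4-C8 of `[CH2:8]=[CH:4]SC` drops to a single bond. C9, N5, S7, C8 and C4 then make up the five-membered ring of the drawn product. C4 carries the methylthio group, and C9 the side chain with the ester group. The step drawn here, read from left to right, is a 1,3-dipolar cycloaddition of a nitrile sulfide to an alkene.

The saddle point and the minima on both sides were optimised at B3LYP-D3(BJ)/def2-SVP in the gas phase, and every other level here is a single point on those geometries. How high is the barrier at the geometry's own level? What does each single point give for the saddle point, and what for the step as a whole? How far does each barrier lie from the one at the geometry's own level?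

Unless something else is named, an energy here is an electronic energy at B3LYP-D3(BJ)/def2-SVP in the gas phase, and a barrier is counted from the separated molecules. For the geometry's own level, the calculation has a barrier of 3.4 kcal/mol in electronic energy above the separated molecules at B3LYP-D3(BJ)/def2-SVP in the gas phase. One single point on those geometries gives a barrier of 8.4 kcal/mol in electronic energy above the separated molecules at M06-2X/6-31G(d)//B3LYP-D3(BJ)/def2-SVP in the gas phase. A second, with another basis set, brings a barrier of 8.9 kcal/mol in electronic energy above the separated molecules at M06-2X/6-311+G(d,p)//B3LYP-D3(BJ)/def2-SVP in the gas phase. A third yields a barrier of 11.1 kcal/mol in electronic energy above the separated molecules at M06-2X/def2-TZVP//B3LYP-D3(BJ)/def2-SVP in the gas phase. Turning to a second functional, one single point comes to a barrier of 8.2 kcal/mol in electronic energy above the separated molecules at ωB97X-D/def2-SVP//B3LYP-D3(BJ)/def2-SVP in the gas phase. Its companion with another basis set comes to a barrier of 10.2 kcal/mol in electronic energy above the separated molecules at ωB97X-D/6-311+G(d,p)//B3LYP-D3(BJ)/def2-SVP in the gas phase.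

Now the step as a whole, in the same sequence. The geometry's own level has a reaction energy of -48.6 kcal/mol in electronic energy between the separate, relaxed molecules of the two sides at B3LYP-D3(BJ)/def2-SVP in the gas phase. The single points then give a reaction energy of -53.3 kcal/mol in electronic energy between the separate, relaxed molecules of the two sides at M06-2X/6-31G(d)//B3LYP-D3(BJ)/def2-SVP in the gas phase, and next a reaction energy of -51.2 kcal/mol in electronic energy between the separate, relaxed molecules of the two sides at M06-2X/6-311+G(d,p)//B3LYP-D3(BJ)/def2-SVP in the gas phase. After these stands a reaction energy of -48.8 kcal/mol in electronic energy between the separate, relaxed molecules of the two sides at M06-2X/def2-TZVP//B3LYP-D3(BJ)/def2-SVP in the gas phase. The second functional brings a reaction energy of -54.0 kcal/mol in electronic energy between the separate, relaxed molecules of the two sides at ωB97X-D/def2-SVP//B3LYP-D3(BJ)/def2-SVP in the gas phase, and then a reaction energy of -52.0 kcal/mol in electronic energy between the separate, relaxed molecules of the two sides at ωB97X-D/6-311+G(d,p)//B3LYP-D3(BJ)/def2-SVP in the gas phase.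

That leaves the distance of each barrier from the starting one. Taking the single points in the same sequence, going from B3LYP-D3(BJ)/def2-SVP to M06-2X/6-31G(d)//B3LYP-D3(BJ)/def2-SVP, in electronic energy in the gas phase, raises the barrier, counted from the separated molecules, by 5.0 kcal/mol. For the next basis set, going from B3LYP-D3(BJ)/def2-SVP to M06-2X/6-311+G(d,p)//B3LYP-D3(BJ)/def2-SVP, in electronic energy in the gas phase, raises the barrier, counted from the separated molecules, by 5.5 kcal/mol. With the third, going from B3LYP-D3(BJ)/def2-SVP to M06-2X/def2-TZVP//B3LYP-D3(BJ)/def2-SVP, in electronic energy in the gas phase, raises the barrier, counted from the separated molecules, by 7.6 kcal/mol. On the second functional, going from B3LYP-D3(BJ)/def2-SVP to ωB97X-D/def2-SVP//B3LYP-D3(BJ)/def2-SVP, in electronic energy in the gas phase, raises the barrier, counted from the separated molecules, by 4.8 kcal/mol. Finally, going from B3LYP-D3(BJ)/def2-SVP to ωB97X-D/6-311+G(d,p)//B3LYP-D3(BJ)/def2-SVP, in electronic energy in the gas phase, raises the barrier, counted from the separated molecules, by 6.8 kcal/mol.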